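`COC(=O)[C:2]1=[C:11](C(F)(F)F)[C@@H:5]2[C:8](=O)[O:1][C@H:4]1[CH:7]=[CH:6]2`

The methyl ester on C2 and the trifluoromethyl group on C11 stand next to the reacting atoms C4 and C5 in the step `COC(=O)[C:2]1=[C:11](C(F)(F)F)[C@@H:5]2[C:8](=O)[O:1][C@H:4]1[CH:7]=[CH:6]2>>O=[C:8]=[O:1].COC(=O)[c:2]1[cH:4][cH:7][cH:6][cH:5][c:11]1C(F)(F)F`. As drawn, from left to right, this step is a retro-Diels-Alder loss of carbon dioxide from the bicyclic adduct of a 2-pyrone and an alkyne. The reactant, `COC(=O)[C:2]1=[C:11](C(F)(F)F)[C@H:5]2[CH:6]=[CH:7][C@@H:4]1[O:1][C:8]2=O`, is a bicyclic lactone with C4 and C5 as its bridgeheads, each carrying one hydrogen. Three two-atom bridges join them: C2 and C11, doubly bonded to each other; C7 and C6, also doubly bonded; and O1 and C8, the ring oxygen and the lactone carbonyl carbon. C4 holds O1, C2 and C7, while C5 holds C8, C11 and C6. Each ring of the bicycle has six atoms. Two bonds break, C5-C8 and C4-O1, and the drawing shows no new bond between atoms that stand apart in the reactant. One product is carbon dioxide, `O=[C:8]=[O:1]`, made up of C8, O1 and the carbonyl oxygen; there O1-C8 rises to a double bond. The other product, `COC(=O)[c:2]1[cH:4][cH:7][cH:6][cH:5][c:11]1C(F)(F)F`, is a methyl benzoate with the trifluoromethyl group on the ring carbon beside the one bearing the ester. Its benzene ring consists of C2, C4, C7, C6, C5 and C11. In that ring, C5-C6, C5-C11, C7-C4 and C4-C2, single as drawn in the reactant, gain double-bond character, and C6-C7 and C11-C2, double as drawn in the reactant, become bonds of the same ring. Reaction energies are differences between the separate, relaxed molecules of the two sides; the comparison is of electronic energies in the gas phase; the two levels differ in how the energy is computed, not in the structures: the geometries are those of B3LYP-D3(BJ)/def2-SVP. At M06-2X/def2-TZVP this step's reaction energy is -47.7 kcal/mol; at ωB97M-V/def2-TZVP it is -45.0 kcal/mol; the shift is +2.7 kcal/mol. Among the 367 steps counted for this class, the median shift is +2.7 kcal/mol, with eight of ten between +2.4 kcal/mol and +3.2 kcal/mol; this step is among those counted and lies inside that span. As to a further step of the class, the reaction energy at ωB97M-V/def2-TZVP is estimated as the one at M06-2X/def2-TZVP plus 2.7 kcal/mol, allowing 0.5 kcal/mol, as far as that span reaches from the median; the margin is on the shift between the two levels alone, not on how accurate either level is. On this step -47.7 kcal/mol plus 2.7 kcal/mol gives -45.0 kcal/mol, which is the value computed at ωB97M-V/def2-TZVP to the tenth.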